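On the board we have `Clc1ccccc1[N:5]=[N+:3]=[N-:9].O=C1OC[CH:6]=[CH:8]1>>O=C1OC[C@H:6]2[N:9]=[N:3][N:5](c3ccccc3Cl)[C@@H:8]12`. Two bonds have to be made, N5-C8 and N9-C6. None is drawn as broken outright, but C8-C6 drops to a single bond and N5-N3 drops to a single bond. N5 carries the chlorinated aryl ring, C8 is joined to the ring carbonyl carbon, and C6 is joined to the ring methylene. N3 stays bonded to both N5 and N9, so N5, N3, N9, C6 and C8 end up in one new ring. The formal charges on N3 and N9 are gone in the product. The step drawn here, read from left to right, is a 1,3-dipolar cycloaddition of an azide to an alkene.

Now, what do we mean when we say "the barrier" of this step? Is it one number? How far does that number move when we change the kind of energy, the method or the medium? We need a convention to start from: unless the sentence names something else, read every energy as electronic energy at ωB97M-V/def2-TZVP on geometries from B3LYP-D3(BJ)/def2-SVP in the gas phase and every barrier as measured from the separated molecules. Here the calculation gives a 17.4 kcal/mol barrier at ωB97M-V/def2-TZVP//B3LYP-D3(BJ)/def2-SVP in the gas phase, in electronic energy, above the separated molecules.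

That is the bare electronic energy, and from here we walk on kind by kind. With zero-point energy included, we reach an 18.6 kcal/mol barrier at ωB97M-V/def2-TZVP//B3LYP-D3(BJ)/def2-SVP in the gas phase, in electronic energy with zero-point energy, above the separated molecules. Enthalpy is our next stop, with an 18.1 kcal/mol barrier at ωB97M-V/def2-TZVP//B3LYP-D3(BJ)/def2-SVP in the gas phase, in enthalpy, above the separated molecules.

The free energy of activation is the free energy of the saddle point minus that of the starting state, the quantity that enters transition-state theory for the rate constant. Our saddle point carries a 32.0 kcal/mol barrier at ωB97M-V/def2-TZVP//B3LYP-D3(BJ)/def2-SVP in the gas phase, in free energy (harmonic, 1 atm), above the separated molecules. Treating the low modes differently, we arrive at a 32.6 kcal/mol barrier at ωB97M-V/def2-TZVP//B3LYP-D3(BJ)/def2-SVP in the gas phase, in free energy (low modes after Grimme, 1 atm), above the separated molecules. What happens when we move the standard state? The harmonic treatment then gives a 30.1 kcal/mol barrier at ωB97M-V/def2-TZVP//B3LYP-D3(BJ)/def2-SVP in the gas phase, in free energy (harmonic, 1 M), above the separated molecules. With the low modes treated as before, we write down a 30.7 kcal/mol barrier at ωB97M-V/def2-TZVP//B3LYP-D3(BJ)/def2-SVP in the gas phase, in free energy (low modes after Grimme, 1 M), above the separated molecules.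

Let us go back to electronic energy, keep the geometries fixed and change only the method. How far apart do the numbers stand? On the geometries optimised at B3LYP-D3(BJ)/def2-SVP, the saddle point's and those of the minima on both sides, the barrier in electronic energy above the separated molecules in the gas phase comes to 11.3 kcal/mol at B3LYP-D3(BJ)/def2-SVP, 9.6 kcal/mol at B3LYP-D3(BJ)/6-31G(d), 16.6 kcal/mol at M06-2X/6-311+G(d,p), 16.7 kcal/mol at ωB97X-D/6-311+G(d,p) and 17.4 kcal/mol at ωB97M-V/def2-TZVP. Staying with the same functional, going from B3LYP-D3(BJ)/def2-SVP to B3LYP-D3(BJ)/6-31G(d)//B3LYP-D3(BJ)/def2-SVP, in electronic energy in the gas phase, lowers the barrier, counted from the separated molecules, by 1.7 kcal/mol. Turning to another functional, going from B3LYP-D3(BJ)/def2-SVP to M06-2X/6-311+G(d,p)//B3LYP-D3(BJ)/def2-SVP, in electronic energy in the gas phase, raises the barrier, counted from the separated molecules, by 5.3 kcal/mol. For our remaining comparison, going from B3LYP-D3(BJ)/def2-SVP to ωB97X-D/6-311+G(d,p)//B3LYP-D3(BJ)/def2-SVP, in electronic energy in the gas phase, raises the barrier, counted from the separated molecules, by 5.4 kcal/mol.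

What does a continuum around the molecules do to the barrier? We begin with the milder of our two columns on the board: the barrier, counted from the separated molecules, rises by 1.4 kcal/mol on the way from the gas phase into a conductor-like polarizable continuum model of toluene, at B3LYP-D3(BJ)/def2-SVP, in electronic energy. With the second model of that solvent, the barrier, counted from the separated molecules, moves by 0.6 kcal/mol on the way from the gas phase into the SMD (solvation model based on density) continuum model of toluene, at B3LYP-D3(BJ)/def2-SVP, in electronic energy: the two values count as about the same. Passing to the other solvent, the barrier, counted from the separated molecules, rises by 2.6 kcal/mol on the way from the gas phase into a conductor-like polarizable continuum model of acetonitrile, at B3LYP-D3(BJ)/def2-SVP, in electronic energy. With its second model, the barrier, counted from the separated molecules, rises by 1.5 kcal/mol on the way from the gas phase into the SMD (solvation model based on density) continuum model of acetonitrile, at B3LYP-D3(BJ)/def2-SVP, in electronic energy.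

And where does the step lead? The step shows a reaction energy of -19.0 kcal/mol at ωB97M-V/def2-TZVP//B3LYP-D3(BJ)/def2-SVP in the gas phase, in electronic energy, between the minima at the two ends of the path. The path also shows a reaction energy of -13.9 kcal/mol at B3LYP-D3(BJ)/def2-SVP in the gas phase, in electronic energy, between the minima at the two ends of the path.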